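In `CC(C)C/[CH:3]=[CH:9]\[CH2:1][B:2](C)C>>CC(C)C[C@H:3]([B:2](C)C)[CH:9]=[CH2:1]`, a dimethylboryl group sits on the methylene carbon C1, and an isobutyl group sits on the alkene carbon C3. The step drawn here, read from left to right, is a 1,3-borotropic shift of an allylboron compound.

The reactant, `C[B:2](C)[CH2:1]/[CH:9]=[CH:3]\CC(C)C`, is a neutral open-chain molecule built around the three-carbon allyl unit C1, C9, C3. C1 bears two hydrogens, the boron atom B2 and C9. C9, the central carbon of the unit, bears one hydrogen and is joined to C3 by the double bond. That double bond is drawn with cis geometry: the isobutyl group on C3 and C1 on C9 stand on the same side of it. C3 bears one hydrogen besides the isobutyl group. B2 carries two methyl groups and C1, which gives it three carbon neighbours, and no formal charge is drawn on it or on any other atom. The two methyl groups and the isobutyl chain keep their bonds throughout the step.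

The B2-C1 bond breaks and the new B2-C3 bond forms, so boron passes from one end of the allyl unit to the other. In the same step, C1-C9 rises to a double bond and C9-C3 drops to a single bond. The product, `[CH2:1]=[CH:9][C@H:3](CC(C)C)[B:2](C)C`, has its new double bond at the end of the chain, where C1 is a terminal methylene carbon. C3 now bears hydrogen, the isobutyl group, the dimethylboryl group and a vinyl group, and it is drawn as a stereocentre of defined configuration.

Barriers from the reactant at its lowest located minimum, in electronic energy, in the gas phase, on geometries optimised at B3LYP-D3(BJ)/def2-SVP. Between B3LYP/def2-SVP and B3LYP-D3(BJ)/def2-SVP this step's barrier moves by -1.2 kcal/mol: from 18.3 kcal/mol to 17.1 kcal/mol. In its class, 87 steps computed alike, the same change comes to -2.5 kcal/mol in the median and to between -3.1 kcal/mol and -1.6 kcal/mol in eight of ten: this step lies over the upper end of that span. For a next step of this class computed alike: add the class's median to the barrier at B3LYP/def2-SVP and allow for 0.9 kcal/mol: in eight of ten or more of these steps the sum lay that near the barrier at B3LYP-D3(BJ)/def2-SVP. This step's own sum, 15.8 kcal/mol, misses its barrier at B3LYP-D3(BJ)/def2-SVP by 1.3 kcal/mol: more than the allowance; with nothing added the two barriers lie 1.2 kcal/mol apart; this step is itself among the 87 steps counted.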